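The bonds to be made and broken are read from the atom labels of the reaction as drawn, `C[C:4]([CH:9]=[CH2:5])=[CH2:3].C1CC1[CH:6]=[O:1]>>C[C:4]1=[CH:9][CH2:5][C@@H:6](C2CC2)[O:1][CH2:3]1`. The step drawn here, read from left to right, is a hetero-Diels-Alder reaction of a diene with a heterodienophile. The diene `[CH2:5]=[CH:9][C:4](=[CH2:3])C` is a chain of four carbons, C3, C4, C9 and C5, with the double bonds C4-C3 and C5-C9 and the single bond C9-C4 between them. Its two ends, C3 and C5, are methylene carbons; C4 carries the methyl group and C9 carries one hydrogen. The heterodienophile `[O:1]=[CH:6]C1CC1` is an aldehyde with the double bond C6-O1, and C6 carries one hydrogen and the cyclopropyl group. Two new bonds join the ends of the diene to the two atoms of the aldehyde group: C5-C6 forms between two carbons, and C3-O1 forms between carbon and oxygen. In the drawing, C4-C3 drops to a single bond, C5-C9 drops to a single bond and C6-O1 drops to a single bond, while C9-C4 rises to a double bond. The product `C[C:4]1=[CH:9][CH2:5][C@@H:6](C2CC2)[O:1][CH2:3]1` holds a new six-membered ring with O1 as its one oxygen. In that ring C3 and C5 are methylene carbons, and C6 is a stereocentre in the configuration drawn, bearing hydrogen, the cyclopropyl group, O1 and C5. B3LYP-D3(BJ)/def2-SVP for energies, geometries and harmonic frequencies alike, ideal gases at 298.15 K and 1 atm each; in this class two molecules meet at the saddle point, and barriers count from the separated molecules. The transition state computed for this step is the exo one; the endo one lies lower in energy. To reach a free energy of activation the electronic barrier is corrected for zero-point energy, for thermal enthalpy and, through minus the temperature times its change, for entropy. In electronic energy the barrier is 26.3 kcal/mol, in free energy 40.2 kcal/mol: this step's correction comes to +13.9 kcal/mol. By itself the entropy term is +13.2 kcal/mol: two molecules that moved freely are one unit at the saddle point, and that motion is now vibration. 630 steps of the class are counted: their median correction is +15.1 kcal/mol, and four of five run from +14.2 kcal/mol to +15.9 kcal/mol; this step's correction lies under that range. A margin of 0.9 kcal/mol around the electronic barrier plus 15.1 kcal/mol took in at least four in five of these steps: keep it for a further step. Here: 41.4 kcal/mol by the sum, 40.2 kcal/mol by the calculation: 1.2 kcal/mol apart, outside the margin.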